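What could the forecaster see, and what not? It saw the structures, which bonds change, the level and the medium, and it saw no number from any calculation. The reaction as drawn is `C[C@:8]1(C2CC2)[CH:1]=[CH:2][CH2:6][S:7]1(=O)=O>>C/[C:8](C1CC1)=[CH:1]/[CH:2]=[CH2:6].O=[S:7]=O`. As drawn, from left to right, this step is a cheletropic loss of sulfur dioxide from a 3-sulfolene to a diene.

The drawn ring has five members. Read around it: S7 is joined to C8 and to C6, C8 to C1, C1 by a double bond to C2, and C2 to C6. S7 carries two oxygens, C6 is a methylene, and C8 bears a methyl group and a cyclopropyl group. Both C8-S7 and C6-S7 break, and sulfur leaves with its two oxygens as sulfur dioxide. C8-C1 and C2-C6 rise to double bonds, and C1-C2 drops to a single bond. Three things have to be known about this step: how high the barrier stands, how far each carbon-sulfur bond has stretched at the saddle point, and how the saddle point sits between the two ends.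

The forecaster reasoned that the whole barrier should come from stretching two carbon-sulfur bonds, against the payback of conjugation developing in the diene. It judged that the two bonds would be unequal. It thought that C8-S7, the bond to a tertiary centre, should be the weaker one. It argued that the methyl group and especially the cyclopropyl ring should stabilize any radical or cationic character developing at C8. It expected C8-S7 to stretch much further than C6-S7. It expected the substantial bonding left to sulfur to give a central transition state.

Each of these expectations needs a number before it counts for anything. First, what is being counted? Unless something else is named, an energy here is an electronic energy at B3LYP-D3(BJ)/def2-TZVP on geometries from B3LYP-D3(BJ)/def2-SVP in the gas phase, and a barrier is counted from the minimum at the reactant end of the path.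

How high is the climb? The calculation finds a barrier of 24.2 kcal/mol in electronic energy above the minimum at the reactant end of the path at B3LYP-D3(BJ)/def2-TZVP//B3LYP-D3(BJ)/def2-SVP in the gas phase. The blind forecast of 30.0 kcal/mol for the barrier in electronic energy above the minimum at the reactant end of the path at B3LYP-D3(BJ)/def2-TZVP//B3LYP-D3(BJ)/def2-SVP in the gas phase was 5.8 kcal/mol too high.

And what separates the two ends of the step? The same calculation has a reaction energy in electronic energy between the minima at the two ends of the path at B3LYP-D3(BJ)/def2-TZVP//B3LYP-D3(BJ)/def2-SVP in the gas phase that comes to 6.7 kcal/mol.

Is there one event here, or several? The path runs in one stage, with a single imaginary frequency of 314i cm-1. How is the motion in that mode shared out? C8-S7 makes up 34% of the stretching of the two breaking bonds in the imaginary mode, and C6-S7 makes up 66% of the stretching of the two breaking bonds in the imaginary mode.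

What became of the bond at the substituted carbon? The optimised structures have C8-S7 measuring 1.89 Å at the reactant end of the path and then C8-S7 measuring 2.38 Å at the transition state. The forecast of 2.70 Å for C8-S7 was 0.32 Å too long.

And the methylene end? There the path has C6-S7 measuring 1.84 Å at the reactant end of the path and then C6-S7 measuring 2.34 Å at the transition state. The forecast of 2.35 Å for C6-S7 was 0.01 Å too long, which counts as a hit.

Distances alone say nothing certain about bonding, so what measure can be used? Bond orders are Wiberg bond orders in the IAO basis and charges are IAO charges, at B3LYP-D3(BJ)/def2-SVP. The bond order of C8-S7 at the transition state, 0.29, and that of C6-S7, 0.33, are about the same. The carbon frame carries a C8-C1 bond order of 1.33 at the transition state, a C2-C6 bond order of 1.39 and a C1-C2 bond order of 1.50.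

What of the atom that departs? Sulfur has a charge of 1.87 e on S7 at the reactant end of the path and a charge of 1.48 e on S7 at the transition state.

How far have the two breaking bonds come? C8-S7 has covered 62% of the way to its product bond order, and C6-S7 has covered 56% of the way to its product bond order. The step shows a synchronicity of 0.95 at the transition state. On average the two breaking bonds stand at 59% of their change in bond order at the transition state.

Where does that leave the saddle point between the two ends? The blind forecast that the transition state would be central holds: this is a central transition state. With the geometries unchanged, a better level, ωB97M-V/def2-TZVP, gives this step a barrier of 34.1 kcal/mol and a reaction energy of +13.7 kcal/mol.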